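The bonds to be made and broken in `CS[C:2](=[S:7])[O:4][C:6]1(C(F)(F)F)CCCC[CH2:3]1>>CS[C:2]([SH:7])=[O:4].FC(F)(F)[C:6]1=[CH:3]CCCC1` are H3-S7, which forms, and H3-C3 and C6-O4, which break. As drawn, from left to right, this step is a Chugaev elimination. The reactant is a xanthate ester built on a six-membered carbocycle. C2 is its thiocarbonyl carbon: it is double-bonded to S7, single-bonded to O4, and carries a methylthio group. O4 links C2 to the ring carbon C6. Besides O4, C6 bears a trifluoromethyl group and has two ring neighbours, C3 and a methylene carbon. C3 is itself a ring methylene, and H3 is one of its two hydrogens. S7 carries no hydrogen in the reactant and has C2 as its only neighbour. H3 passes from C3 to S7, and O4 leaves C6. At the transition state the reacting atoms H3, S7, C2, O4, C6 and C3 form a ring of six atoms. The product side holds two separate molecules. The first is a small open-chain dithiocarbonate in which C2 is a carbonyl carbon bearing the methylthio group and a thiol group made of S7 and the former H3. O4-C2 rises to a double bond, and C2-S7 drops to a single bond. The second product is a cyclohexene, in which C3-C6 rises to a double bond. In this alkene C6 bears the trifluoromethyl group and C3 has one hydrogen. By reaction energy is meant the difference between the separate, relaxed molecules of the two sides; electronic energies in the gas phase are used throughout; the geometries come from B3LYP-D3(BJ)/def2-SVP and stay the same at both levels. At B3LYP/def2-SVP this step's reaction energy is -2.0 kcal/mol; at B3LYP-D3(BJ)/def2-SVP it is 7.6 kcal/mol, a shift of +9.6 kcal/mol; the reaction energy's sign turns between the two levels. Over 224 counted steps of this class, the median shift is +7.8 kcal/mol and eight of ten fall between +5.5 kcal/mol and +10.0 kcal/mol; this step, one of those counted, lies inside that span. As to a further step of the class, the class's rule gives that step's reaction energy at B3LYP-D3(BJ)/def2-SVP as the one at B3LYP/def2-SVP plus 7.8 kcal/mol, give or take 2.3 kcal/mol (how far that span reaches from its median); such a margin covers the move from one level to the other and says nothing of the error left at the second. Applied to this step, the rule turns -2.0 kcal/mol into 5.8 kcal/mol (plus 7.8 kcal/mol); the value computed at B3LYP-D3(BJ)/def2-SVP is 7.6 kcal/mol, a gap of 1.8 kcal/mol, inside the margin; the rule aside, 9.6 kcal/mol separates the value at B3LYP/def2-SVP from the value at B3LYP-D3(BJ)/def2-SVP.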